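How high is the barrier here? I do not start from a number. I start from the drawing.

`O=S(C)(=O)[N:5]1[CH2:3][C@@H:6]([N:4](C(CN(c2cc(Cl)c(Cl)cc2)C)=O)[CH2:7][CH2:1]1)[CH2:2]N1CCCC1`

Both geometries and energies are those of OrbMol v2, which is a neural network potential.

I trace the moving part first. The bonds run C7-C1, C1-N5, N5-C3, C3-C6 and C6-N4, and N4-C7 closes the ring. N4 and N5 sit opposite each other, with carbons on both paths between them. No bond forms or breaks in this step. Start and end are drawn alike, and the page gives me connections, with the fold left for me to find.

The motion is a piperazine ring moving out of its chair.

Now I look at what the ring carries. N5 holds a methanesulfonyl group. N4 is an amide nitrogen. Its carbonyl leads to a methylene, and that methylene leads to a nitrogen bearing a methyl group and a dichlorophenyl ring, with the chlorines on neighbouring carbons. C1, C7 and C3 are plain methylenes. C6 is the one branched ring carbon and a stereocentre. Its branch is C2, a methylene joined to the nitrogen of a pyrrolidine ring.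

The drawing leaves me some questions, and I take them in turn. Where does that branch stand? In the chair, C2 on C6 is axial. Is this chair the lower of the two? Whether this chair is the lower of the two was not computed. Where does the ring go from there? From the chair the ring goes over to a twist-boat. What does N4 do under its amide during the motion? The sum of the three bond angles at N4 goes from about 360° in the chair to 360° at the saddle and to about 360° in the twist-boat. How deep is the pucker along the way? The ring's puckering amplitude goes from 0.53 Å in the chair to 0.53 Å at the saddle point and to 0.73 Å in the twist-boat.

That settles the shape, and I turn to the energies.

Barriers start from the starting form, as gas-phase electronic energy, where nothing else is named.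

I find an 8.7 kcal/mol barrier in electronic energy, and alongside it a free energy barrier of 8.3 kcal/mol at 298 K (low modes treated after Grimme).

The barrier rests on a single initial conformer.

The step ends 4.0 kcal/mol above its start in electronic energy.

The potential was built to copy ωB97M-V/def2-TZVPD.

I also note a barrier of 4.7 kcal/mol in electronic energy for the way back. In free energy at 298 K, the end minus the start is 3.6 kcal/mol.

Other ways out of this chair, and the other chair, were not computed.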